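`COC(=O)[C:8]#[N+:2][S-:1].C[C:7](C)=[CH:6]OC(F)(F)F`

What does it take to make C8-C7 and S1-C6 in `COC(=O)[C:8]#[N+:2][S-:1].C[C:7](C)=[CH:6]OC(F)(F)F>>COC(=O)[C:8]1=[N:2][S:1][C@@H:6](OC(F)(F)F)[C:7]1(C)C`?

The step drawn here, read from left to right, is a 1,3-dipolar cycloaddition of a nitrile sulfide to an alkene.

Which atoms does each molecule supply? The nitrile sulfide `COC(=O)[C:8]#[N+:2][S-:1]` supplies a chain of three atoms: C8, N2 and S1. C8 is joined to N2 by a triple bond. N2 carries a formal positive charge, and S1, bonded to N2 alone, carries a formal negative charge. The alkene `C[C:7](C)=[CH:6]OC(F)(F)F` supplies C7 and C6, joined by a double bond. Neither molecule holds a ring.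

What sits at these atoms? C8 carries a methyl ester group, attached through its carbonyl carbon. N2 and S1 carry nothing beyond their places in the chain. C7 carries two methyl groups. C6 carries one hydrogen and a trifluoromethoxy group, attached through its oxygen atom.

Which bonds change, and in what way? C8-C7 forms, joining the carbon end of the chain to the alkene carbon with the two methyl groups. S1-C6 forms, joining the sulfur end of the chain to the alkene carbon with the oxygen substituent. C7-C6 drops to a single bond. C8-N2 is drawn as a triple bond in the nitrile sulfide and as a double bond in the product. No bond breaks outright, and the product holds every atom of both molecules.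

What is new in the product `COC(=O)[C:8]1=[N:2][S:1][C@@H:6](OC(F)(F)F)[C:7]1(C)C`? It has a five-membered ring of S1, N2, C8, C7 and C6, and it carries no formal charge. C7 now bears four carbon substituents, and C6 now bears sulfur, oxygen, carbon and hydrogen, as a stereocentre in the drawing.

In this class two molecules meet at the saddle point; level, geometries and harmonic frequencies: B3LYP-D3(BJ)/def2-SVP; ideal gases, 298.15 K, 1 atm each; barriers count from the separated molecules.

Added here are the changes in zero-point energy and thermal enthalpy and the entropy term, which is minus the temperature times the change in entropy.

In electronic energy 6.6 kcal/mol, in free energy 20.5 kcal/mol: this reaction's correction comes to +13.9 kcal/mol.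

By itself the entropy term is +13.5 kcal/mol: two molecules that moved freely are one unit at the saddle point, and that motion is now vibration.

491 reactions of the class are counted: their median correction is +13.3 kcal/mol, and four of five run from +12.2 kcal/mol to +14.8 kcal/mol; here it lies inside that range.

Adding 13.3 kcal/mol to the electronic barrier of each of these reactions gave the one in free energy to within 1.5 kcal/mol in at least four cases in five: the margin to keep.

This reaction's own sum, 19.9 kcal/mol, misses the computed 20.5 kcal/mol by 0.6 kcal/mol: inside the margin.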